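Which groups sit on the reacting atoms? In `C=[C:6](C)[NH:5][C:8](=O)[N:2](C)O>>C=[C:6](C)[N:2](C)O.O=[C:8]=[NH:5]`, N2 bears a methyl group and a hydroxy group, C8 bears the carbonyl oxygen, N5 bears one hydrogen, and C6 bears a methyl group and a methylene end joined to it by a double bond.

A carbon-nitrogen bond forms, two carbon-nitrogen bonds break and a carbon-nitrogen single bond becomes a double bond: this step and the other members of its class, steps that start from one molecule, taken from a public data set and computed anew, share this pattern of bonds. In the steps of one class the same bonds change and the same ones share an atom; the members have at most 10 non-hydrogen atoms.

What is the starting molecule? `C=[C:6](C)[NH:5][C:8](=O)[N:2](C)O` is a urea with an alkenyl group on one nitrogen: C8 is bonded to both N2 and N5, and N5 is also bonded to C6. The reacting atoms thus form an open chain, with N2 at one end, then C8, then N5, and C6 at the other end. N2 and C6 are not bonded in this structure.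

Which bonds change, and between which atoms? N2-C6 forms, linking the two ends of the chain. N5-C6 breaks, and N2-C8 breaks. N5-C8 rises to a double bond. At the saddle point, the reacting atoms form a ring of four atoms.

What comes out? One molecule becomes two. `C=[C:6](C)[N:2](C)O` is a hydroxylamine in which N2 now bears C6, and C6 now bears N2 in place of N5. `[NH:5]=[C:8]=O` is isocyanic acid, in which C8 now has two double bonds, one to N5 and one to oxygen.

In this class one molecule passes through the saddle point; its barriers here are measured from the minimum at the reactant end of the path, at B3LYP-D3(BJ)/def2-SVP, on that level's own geometries and harmonic frequencies, the gas ideal at 1 atm, 298.15 K. Three terms lead from the electronic barrier to the free energy of activation: zero-point energy, thermal enthalpy, and minus the temperature times the entropy, each as a change. This step's barrier is 57.8 kcal/mol in electronic energy and 57.1 kcal/mol in free energy: a correction of -0.7 kcal/mol. Among 156 steps of this class the correction runs from -3.6 kcal/mol to -0.6 kcal/mol in four cases of five, with -1.9 kcal/mol as its median; the step told here lies inside that range. To estimate a further step of this class, take 1.9 kcal/mol off its electronic barrier and expect to be within 1.7 kcal/mol, as for at least four in five counted steps. Here: 57.8 kcal/mol less 1.9 kcal/mol leaves 55.9 kcal/mol, against 57.1 kcal/mol computed: 1.2 kcal/mol apart, inside the margin.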